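Start with what sits on the reacting atoms in `CC/[CH:6]=[N+:1](/C)[O-:3].N#CC[CH:2]=[CH2:4]>>CC[C@@H:6]1[N:1](C)[O:3][C@@H:2](CC#N)[CH2:4]1`. The step drawn here, read from left to right, is a 1,3-dipolar cycloaddition of a nitrone to an alkene. The nitrone `CC/[CH:6]=[N+:1](/C)[O-:3]` carries an ethyl group and one hydrogen on C6, and a double bond joins C6 to N1. N1 bears a methyl group and O3; as drawn, N1 has the positive formal charge and O3 the negative one. The ethyl group and the methyl group stand on opposite sides of the C6-N1 double bond. The alkene `N#CC[CH:2]=[CH2:4]` is a terminal one. C4 is a methylene end with two hydrogens, and C2 bears one hydrogen and a cyanomethyl group, a methylene carbon that holds the cyano group. That cyano group stands one carbon away from C2 and is absent from the list of bonds that change.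

Two bonds form. C6-C4 joins the nitrone carbon to the methylene end of the alkene, and O3-C2 joins the nitrone oxygen to the substituted alkene carbon. In the same step, C6-N1 drops to a single bond and C4-C2 drops to a single bond. At the saddle point the reacting atoms form a ring of five atoms, and the transition state is endo. The product `CC[C@@H:6]1[N:1](C)[O:3][C@@H:2](CC#N)[CH2:4]1` has a new saturated ring of five atoms, in which nitrogen and oxygen stand side by side. C6 now bears the ethyl group and one hydrogen, C2 bears the cyanomethyl group and one hydrogen, and C4 is a ring methylene. N1 carries its methyl group and no formal charge. C6 and C2 are both stereocentres, each with its configuration drawn.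

Gas phase, electronic energies, barriers from the separated molecules; the geometries come from B3LYP-D3(BJ)/def2-SVP. At M06-2X/def2-TZVP this step's barrier is 13.4 kcal/mol, at ωB97M-V/def2-TZVP 12.4 kcal/mol: a move by -1.0 kcal/mol. In its class, 299 steps computed alike, the same change comes to -0.7 kcal/mol in the median and to between -1.3 kcal/mol and -0.2 kcal/mol in eight of ten: this step lies inside that span. The barrier at M06-2X/def2-TZVP with the class's median added came within 0.6 kcal/mol of the barrier at ωB97M-V/def2-TZVP in eight of ten or more of these steps: allow for as much on a next step of the class. Tried on this step: 12.7 kcal/mol expected, 12.4 kcal/mol found at ωB97M-V/def2-TZVP: off by 0.3 kcal/mol, inside the allowance.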